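`COc1ccc([N:6]=[N+:7]=[N-:4])cc1.N#C[C:3](C#N)=[CH2:1]`

The question is what putting a 4-methoxyphenyl group in place of an ethyl group on N6 of an azide does to the barrier of its cycloaddition to the alkene `C=C(C#N)C#N`.

As drawn, the aryl case is `COc1ccc([N:6]=[N+:7]=[N-:4])cc1.N#C[C:3](C#N)=[CH2:1]>>COc1ccc([N:6]2[N:7]=[N:4][C:3](C#N)(C#N)[CH2:1]2)cc1` and the ethyl case is `CC[N:6]=[N+:7]=[N-:4].N#C[C:3](C#N)=[CH2:1]>>CC[N:6]1[N:7]=[N:4][C:3](C#N)(C#N)[CH2:1]1`. In the 4-methoxyphenyl azide `COc1ccc([N:6]=[N+:7]=[N-:4])cc1`, N6 carries a benzene ring with a methoxy group para to the azide chain. In the ethyl azide `CC[N:6]=[N+:7]=[N-:4]`, N6 carries a two-carbon chain. In both azides N7 stands in the middle of the chain and N4 is the bare terminus. On the alkene, C3 carries both cyano groups and C1 is the methylene end. Two bonds form, N6-C1 and N4-C3, and they close a five-membered ring, while C1-C3 and N6-N7 each drop to a single bond. The varied group therefore sits directly on an atom that gains a bond, and the two reactions differ in nothing else.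

The forecaster reasoned that the two cyano groups would make the alkene strongly electron-poor. It reasoned that the barrier should depend mainly on how readily N6 gives up electron density. The forecaster expected an ethyl group to donate only weakly by induction. It expected the 4-methoxyphenyl group to push density from the para methoxy group through the ring into N6. The forecaster concluded that the better donor azide should have the lower barrier. It expected the 4-methoxyphenyl member to lie below the ethyl member and guessed a size for the gap.

Unless the sentence names something else, read every energy as electronic energy at ωB97M-V/def2-TZVP on geometries from B3LYP-D3(BJ)/def2-SVP in the gas phase and every barrier as measured from the separated molecules. The blind forecast that the 4-methoxyphenyl member would have the lower barrier does not hold: the barrier in electronic energy above the separated molecules at ωB97M-V/def2-TZVP//B3LYP-D3(BJ)/def2-SVP in the gas phase for the ethyl member, 12.1 kcal/mol, is lower than that for the 4-methoxyphenyl member, 13.7 kcal/mol. Concerning the size of the gap, the blind forecast of 2.0 kcal/mol for the gap by which the 4-methoxyphenyl member would lie below the other, both barriers taken in electronic energy above the separated molecules at ωB97M-V/def2-TZVP//B3LYP-D3(BJ)/def2-SVP in the gas phase, came out 3.6 kcal/mol too large. In the calculation, the barrier in electronic energy above the separated molecules at ωB97M-V/def2-TZVP//B3LYP-D3(BJ)/def2-SVP in the gas phase of the 4-methoxyphenyl member lies 1.6 kcal/mol above that of the ethyl member.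

The transition states come next. The charges are IAO charges and the bond orders are of Wiberg's kind, in the IAO basis, at B3LYP-D3(BJ)/def2-SVP. The transition state is early in both members. The group was changed on N6. The bond to ask about next is N6-C1, beside N4-C3 at the other terminus of the azide. N6-C1 is further along than N4-C3 at the transition state of the ethyl member, and at the transition state of the 4-methoxyphenyl member, N4-C3 is less advanced than N6-C1. Set side by side, the two members are about the same in the share of its change in bond order that N6-C1 has made, the share of its change in bond order that N4-C3 has made, the charge on N4, the charge on C1 and the charge on C3, all at the transition state.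

N6 itself is the remaining atom to look at. The calculation shows N6 with a charge of -0.13 e at the transition state of the 4-methoxyphenyl member and N6 with a charge of -0.15 e at the transition state of the ethyl member.

Now the end of the path, the closed ring. For the step as a whole, the reaction energy in electronic energy between the separate, relaxed molecules of the two sides at ωB97M-V/def2-TZVP//B3LYP-D3(BJ)/def2-SVP in the gas phase for the 4-methoxyphenyl member, -20.9 kcal/mol, is higher than that for the ethyl member, -22.7 kcal/mol.

The barriers can also be taken from the level on which the geometries were optimised. Finally, the barrier in electronic energy above the separated molecules at B3LYP-D3(BJ)/def2-SVP in the gas phase for the 4-methoxyphenyl member, 9.4 kcal/mol, is higher than that for the ethyl member, 7.4 kcal/mol.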